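A sound answer opens at the metal, with the groups next to it, all readable from the drawing of the step: `CC1=CC(=O)[C@@]2(O[C@H]2[C:2](CC(C)C)=[O:5])C(=O)N1C.[IrH+:1]<-1<-2<-3<-45(<-[NH2:3]CC[N:7]5S(=O)(=O)c5ccc(C)cc5)<-[c-]5(C)[c]1([c]2(C)[c]3([c]45C)C)C>>CC1=CC(=O)[C@@]2(O[C@H]2[C@@H:2](CC(C)C)[OH:5])C(=O)N1C.[Ir+:1]<-1<-2<-3<-45(<-[c]6([c]1(C)[c]2(C)[c]4(C)[c-]36C)C)[NH:3]CC[N:7]5S(c1ccc(C)cc1)(=O)=O`. The ligands on Ir1 at the start include pentamethylcyclopentadienyl and a tosylated ethylenediamine. The diamine is attached through N3 and N7, the tosyl group sits on N7, and the start also has H1 on Ir1 and H3 on N3. Both energies and geometries were taken from OrbMol v2 (a neural network potential). The partner is a ketone: C2 carries O5, an isobutyl group and a carbon of an epoxide, and the other epoxide carbon also belongs to a ring with two carbonyl groups and a methylated nitrogen. The whole is neutral, as the charges drawn on the metal and on its ring cancel. In kind, the step is a transfer of two hydrogens, one from iridium and one from nitrogen, to a carbonyl group. As the drawing has it, C2-H1 and O5-H3 form while Ir1-H1 and N3-H3 break. At the start and at the end the two drawn molecules make up a single complex.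

The forecaster saw the drawing, the kind of step, the method and a note on the starting form, but no number. The forecaster reasoned that the pentamethylcyclopentadienyl ring made the metal electron-rich and H1 properly hydridic, and that the same ring supported the unsaturated metal left behind. It saw the tosyl group drawing density from N7, which acidified H3 on N3, and it counted on both nitrogens to give density to the vacant site once the hydride had gone. It judged C2 an unusually good acceptor, as the neighbouring epoxide carbon bore an electronegative oxygen that withdrew density from the carbonyl, while the side chain added only mild hindrance. It took the start to be already held together through a hydrogen bond from H3 to O5, and it thought the outer-sphere transfer needed little reorganization, which led it to a low barrier. It pictured the saddle as concerted but asynchronous, with the hydride leading and H3 lagging. It considered the iridium-hydrogen bond strong enough to stretch only moderately, leaving the new carbon-hydrogen contact still long. For the overall energy it let the metal hydride and the new carbon-hydrogen and oxygen-hydrogen bonds roughly cancel, with the activated carbonyl tipping the balance mildly downhill.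

The energies come next in the answer. OrbMol v2 aims to copy ωB97M-V/def2-TZVPD, and a small network taught at that level on like steps corrected its electronic energies. Zero-point energy is left out of the electronic energies, and a hydrogen moves in this step. Barriers count from the starting form, in gas-phase electronic energy. The calculation finds an activation barrier of 22.7 kcal/mol. The start is one located arrangement of the partners, in one conformer, which need not be the lowest. Counted from the start, the final form is 1.8 kcal/mol higher. The final form then faces a return barrier of 20.9 kcal/mol. The guess for the barrier, 10.5 kcal/mol, proved 12.2 kcal/mol too low. The guess for end minus start, -2.0 kcal/mol, was 3.8 kcal/mol too low.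

How far has each hydrogen travelled at the top of the climb? At the saddle point the hydride lies nearer to carbon than to the metal but still bridges both, and the proton is on the move. The metal side comes first. Ir1-H1 goes from 1.60 Å in the first minimum to 1.90 Å in the transition state. On Ir1-H1 at the saddle the forecaster said 1.73 Å, which is 0.17 Å too short. The carbon side comes next. C2-H1 runs from 1.26 Å at the saddle to 1.10 Å in the second minimum. On C2-H1 at the saddle point the forecaster gave 1.55 Å, which is 0.29 Å too long. The nitrogen side completes the pair. N3-H3 runs from 1.02 Å in the first minimum to 1.11 Å in the transition structure. No length is given for O5-H3 at the saddle point, where the method is less sure. In the second minimum O5-H3 comes to 0.98 Å. The angle N3-H3-O5 measures 162° in the transition structure. The ketone becomes the alcohol along one bond. O5-C2 stands at 1.32 Å at the saddle point, against 1.21 Å in the first minimum and 1.42 Å in the second minimum. The last part of the answer concerns the diamine on Ir1. At the saddle point Ir1-N3 comes to 2.11 Å; it is 2.15 Å in the first minimum and 1.98 Å in the second minimum. In the first minimum Ir1-N7 is 2.12 Å, at the transition state 2.08 Å, in the second minimum 2.02 Å.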